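A: How does an amino group swap one carbon for another when the atoms involved close a ring of only four?

B: Show me the structure.

A: The reactant is `[H]/N=[C:2](\[C:6](C)=O)[CH:4](C)[NH2:9]`. C2 is the imine carbon. It carries the acetyl carbon C6 on one side and C4 on the other. C4 holds a methyl group, a hydrogen and the amino nitrogen N9.

B: And the products?

A: `C[CH:4]=[C:2]=N` and `C[C:6](=O)[NH2:9]`. N9 sits on C6 in the amide, so C6-N9 forms. The amide is a separate molecule, so C2-C6 breaks and C4-N9 breaks. What remains of the skeleton is drawn with a double bond where C4-C2 was single.

B: So the ring is C2, C6, N9, C4. One new bond, two broken bonds, one bond whose order goes up. What do the distances look like at the saddle point?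

A: The optimised geometry shows lengths of 1.54 Å for C6-N9 and 1.73 Å for C2-C6 and 2.20 Å for C4-N9 at the transition state.

B: Distances alone do not tell me how far each bond has changed. What measure do you use?

A: A word on terms: by bond order is meant the Wiberg bond order in the IAO basis, by charge the IAO charge, at B3LYP-D3(BJ)/def2-SVP on the data set's geometries. For the bond to nitrogen that forms, C6-N9 has made 69% of its change in bond order at the transition state. For the one that breaks, C4-N9 has made 69% of its change in bond order.

B: And the carbon-carbon bond to the acetyl group?

A: There C2-C6 has made 36% of its change in bond order. Set against the new bond, at the transition state, C2-C6 is less advanced than C6-N9.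

B: How do the two breaking bonds compare in what is left of them?

A: The calculation finds that the bond order of C4-N9 at the transition state, 0.31, is smaller than that of C2-C6, 0.61. The fourth side of the ring appears as C4-C2 with a bond order of 1.20 at the transition state.

B: Does nitrogen carry charge while it sits between two carbons?

A: The calculation gives -0.52 e on N9 and 0.37 e on C6.

B: Where does the saddle point stand between the two sides?

A: Over the bonds, on average the three forming and breaking bonds stand at 58% of their change in bond order, and this is a central transition state.

B: Now the energies. What convention applies?

A: Throughout, energies are given in electronic energy at B3LYP-D3/TZVP in the gas phase, unless something else is named, and a barrier is counted from the reactant as the data set optimised it on its own. The RGD1 data set gives the energies, at B3LYP-D3/TZVP; ours, on the set's geometries, are the bond orders and charges, at B3LYP-D3(BJ)/def2-SVP; the set assigned the saddle point to this reaction with a trained classifier, and it reports no path followed from it at a DFT level.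

B: How high is the climb?

A: The calculation gives a 70.8 kcal/mol barrier in electronic energy at B3LYP-D3/TZVP in the gas phase (above the reactant as the data set optimised it on its own).

B: And the two sides against each other?

A: It gives a 10.8 kcal/mol reaction energy in electronic energy at B3LYP-D3/TZVP in the gas phase (between the molecules of the two sides, each as the data set optimised it on its own).

B: What does the way back cost, amide plus the other fragment?

A: For that direction the calculation gives a reverse barrier in electronic energy at B3LYP-D3/TZVP in the gas phase (above the separate products, each as the data set optimised it on its own) that comes to 60.0 kcal/mol.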